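`O=[c:2]1[o:7][c:9](C(F)F)[n:8][s:3]1`

A difluoromethyl group sits on C9, and C2 carries the exocyclic carbonyl oxygen. C2 is bonded to O7 and to S3, C9 to O7 and to N8, and S3 to N8. The ring of `O=c1oc(C(F)F)ns1` has five members. The reaction as drawn is `O=[c:2]1[o:7][c:9](C(F)F)[n:8][s:3]1>>O=[C:2]=[O:7].FC(F)[C:9]#[N+:8][S-:3]`. The step drawn here, read from left to right, is a loss of carbon dioxide from a 1,3,4-oxathiazol-2-one to a nitrile sulfide. Two bonds break, C9-O7 and S3-C2, and no bond forms. In the drawn products C2-O7 is a double bond in carbon dioxide `O=C=O`, and C9 and N8 share a triple bond in `FC(F)C#[N+][S-]`.

The forecaster reasoned that the barrier would be paid entirely in bond breaking. It thought that a ring fragmentation releasing carbon dioxide would need strong heating. The difluoromethyl group on C9 was thought to raise the barrier a little by disfavouring positive charge there. The forecaster argued that S3-C2 would lengthen first because that bond should be long and weak. It reasoned that C9-O7 would resist stretching longer because it should carry partial double-bond character. The forecaster expected a central transition state because bond breaking should dominate. The forecaster concluded that both bonds would go in one concerted motion along a single stage. It expected no intermediate shoulder on the way.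

The path itself comes next. What follows is electronic energy at B3LYP-D3(BJ)/def2-SVP in the gas phase wherever nothing else is named, with each barrier counted from the minimum at the reactant end of the path. Bond orders are Wiberg bond orders in the IAO basis. In the calculation the bonds to look at are C9-O7 and S3-C2: 1% into the stretch of the path in which the bonds change, the electronic energy at B3LYP-D3(BJ)/def2-SVP in the gas phase stands at 4.8 kcal/mol above the minimum at the reactant end of the path; C9-O7 is 1.40 Å long (bond order 1.01), S3-C2 is 1.89 Å long (0.96).

Where does the transition state lie? The transition state lies at 53% of the stretch of the path in which the bonds change. For C9-O7 and S3-C2 at the saddle point: 53% into the stretch of the path in which the bonds change, the electronic energy at B3LYP-D3(BJ)/def2-SVP in the gas phase stands at 37.8 kcal/mol above the minimum at the reactant end of the path; C9-O7 is 1.98 Å long (bond order 0.30), S3-C2 is 2.30 Å long (0.46). At 53% of that stretch the path is not yet at its end: the energy there lies 27.4 kcal/mol above the minimum at the product end of the path. The step has a 10.4 kcal/mol reaction energy in electronic energy between the minima at the two ends of the path at B3LYP-D3(BJ)/def2-SVP in the gas phase.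

How high is the saddle point? The calculation gives a barrier of 46.5 kcal/mol in electronic energy above the minimum at the reactant end of the path at ωB97M-V/def2-TZVP//B3LYP-D3(BJ)/def2-SVP in the gas phase. Beside it stands a barrier of 37.8 kcal/mol in electronic energy above the minimum at the reactant end of the path at B3LYP-D3(BJ)/def2-SVP in the gas phase. The blind forecast of 33.0 kcal/mol for the barrier in electronic energy above the minimum at the reactant end of the path at B3LYP-D3(BJ)/def2-SVP in the gas phase was 4.8 kcal/mol too low.

On the position of the transition state, the blind forecast that the transition state would be central does not hold: the two breaking bonds have made 64% of their change in bond order at the transition state, on average: by that measure (under 40% early, over 60% late) it is late; where it lies on the way, in per cent of the stretch, is another measure.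

Do C9-O7 and S3-C2 change together or one after the other? The blind forecast that S3-C2 would change before C9-O7 along the path has the numbers leaning against it: at the saddle point they put C9-O7 ahead, though not by enough on every measure for a firm call. The forecast that the path would run in one stage holds: the path has a single stage. On the same geometries the more reliable ωB97M-V/def2-TZVP gives this step a reaction energy of +20.1 kcal/mol.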